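The question is how high the barrier of this step stands and which numbers can be quoted for its one saddle point. In `Br[C:5]([CH:8]=[CH2:9])=[CH2:7].C/[N:6]=[CH:1]/c1cccc(Cl)c1>>C[N:6]1[CH2:7][C:5](Br)=[CH:8][CH2:9][C@@H:1]1c1cccc(Cl)c1`, a bromine atom sits on C5, the internal carbon bonded to the methylene end C7, and C8 links C5 to the second methylene end C9. In the imine, N6 carries a methyl group and C1 carries a hydrogen and a chlorinated aryl ring. As drawn, C9-C1 and C7-N6 form, so a ring of six atoms closes. C5-C7, C9-C8 and C1-N6 each drop to a single bond, and C8-C5 rises to a double bond. The step drawn here, read from left to right, is a hetero-Diels-Alder reaction of a diene with a heterodienophile.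

From these structures the forecaster reasoned that an imine would be only a modest partner for a simple diene. It mistakenly expected the nitrogen lone pair to raise the energy of the pi system, though in an imine that lone pair lies in the plane, orthogonal to the pi system. The forecaster thought the match of orbitals would be only fair. The bromine on C5 was expected to change the diene little. The methyl group on N6 was expected to donate a little. The aryl ring on C1 should conjugate with the imine and should help somewhat. The forecaster concluded that the barrier would be typical of an unactivated neutral pair. For the reaction energy, two new sigma bonds replacing two pi bonds should be strongly favorable. The forecaster thought the lost carbon-nitrogen pi bond would be relatively strong. It expected the product to lose the conjugation between imine and aryl ring. The forecaster judged that the step would be clearly exothermic but would stay short of extreme.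

Now the calculation. One convention comes ahead of any energy: unless the sentence names something else, read every energy as electronic energy at ωB97M-V/def2-TZVP on geometries from B3LYP-D3(BJ)/def2-SVP in the gas phase and every barrier as measured from the separated molecules. This step's numbers are for its endo transition state. The starting figure is a 25.3 kcal/mol barrier above the separated molecules, in electronic energy at ωB97M-V/def2-TZVP//B3LYP-D3(BJ)/def2-SVP in the gas phase. The blind forecast of 27.0 kcal/mol for the barrier in electronic energy above the separated molecules at ωB97M-V/def2-TZVP//B3LYP-D3(BJ)/def2-SVP in the gas phase was 1.7 kcal/mol too high, which counts as a hit.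

The next question is what each further kind of energy makes of this figure. The first correction yields a 26.9 kcal/mol barrier above the separated molecules, in electronic energy with zero-point energy at ωB97M-V/def2-TZVP//B3LYP-D3(BJ)/def2-SVP in the gas phase. Enthalpy is the next kind. The enthalpy of activation is the heat content of the saddle point minus that of the separated molecules, with zero-point and thermal energy included. The calculation arrives at a 26.3 kcal/mol barrier above the separated molecules, in enthalpy at ωB97M-V/def2-TZVP//B3LYP-D3(BJ)/def2-SVP in the gas phase. The step then shows a 40.6 kcal/mol barrier above the separated molecules, in free energy (harmonic, 1 atm) at ωB97M-V/def2-TZVP//B3LYP-D3(BJ)/def2-SVP in the gas phase. The treatment of the low modes enters next, with a 41.6 kcal/mol barrier above the separated molecules, in free energy (low modes after Grimme, 1 atm) at ωB97M-V/def2-TZVP//B3LYP-D3(BJ)/def2-SVP in the gas phase. The final variable is the standard state, which yields a 38.7 kcal/mol barrier above the separated molecules, in free energy (harmonic, 1 M) at ωB97M-V/def2-TZVP//B3LYP-D3(BJ)/def2-SVP in the gas phase and a 39.7 kcal/mol barrier above the separated molecules, in free energy (low modes after Grimme, 1 M) at ωB97M-V/def2-TZVP//B3LYP-D3(BJ)/def2-SVP in the gas phase.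

The path ends with a reaction energy of -28.9 kcal/mol between the minima at the two ends of the path, in electronic energy at ωB97M-V/def2-TZVP//B3LYP-D3(BJ)/def2-SVP in the gas phase. Beside that stands a reaction energy of -26.6 kcal/mol between the minima at the two ends of the path, in electronic energy at B3LYP-D3(BJ)/def2-SVP in the gas phase. The step also has a reaction energy of -33.3 kcal/mol between the separate, relaxed molecules of the two sides, in electronic energy at ωB97M-V/def2-TZVP//B3LYP-D3(BJ)/def2-SVP in the gas phase. The blind forecast of -28.0 kcal/mol for the reaction energy in electronic energy between the separate, relaxed molecules of the two sides at ωB97M-V/def2-TZVP//B3LYP-D3(BJ)/def2-SVP in the gas phase was 5.3 kcal/mol too high.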